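The forecaster thought of the step as an insertion run backwards. Drawn out, the reaction is `C1=N[C@H]2[CH2:3][C@H:9]2[O:1]1>>C1=N[C@@H]([CH3:3])[C-:9]=[O+:1]1`. In the reactant `C1=N[C@H]2[CH2:3][C@H:9]2[O:1]1` a three-membered carbon ring is fused to a five-membered ring that holds an oxygen and a nitrogen atom. C9 bears H9 and is bonded to O1 and to C3.

What must change can be read off the drawing. C3-C9 breaks, which opens the three-membered ring. C9-H9 breaks and C3-H9 forms, so that C3 ends as a methyl group. C9 is left with two neighbours and a formal negative charge, beside O1 with a formal positive charge, as in `[CH3:3][C@H]1[C-:9]=[O+:1]C=N1`. The three reacting atoms C3, H9 and C9 form a ring of three atoms at the transition state.

How high should the barrier be? The forecaster reasoned that the reverse step, closure of the small ring by the two-coordinate carbon, would cost only a small climb. It reasoned that two bonds would be lost against one gained, and it expected the oxygen next to C9 to repay part of that cost. The forward barrier should then lie somewhat above a large positive reaction energy.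

Where on the path should the transition state lie? The forecaster argued that so costly a step should have a transition state that looks like the product. It expected C3-C9 to be stretched to the point of being essentially broken. It expected H9 to stand already close to C3, with the new bond to C3 somewhat beyond the usual length of such a bond.

What does the geometry of the saddle point look like? The calculation gives C3-H9 at 1.34 Å and C9-H9 at 1.30 Å and C3-C9 at 1.90 Å at the transition state. For reference, the starting structure has C3-C9 measuring 1.50 Å at the reactant end of the path and C9-H9 measuring 1.09 Å.

How far have the bonds changed there? A word on conventions comes with this question: the bond orders are of Wiberg's kind, in the IAO basis and the charges are IAO charges, at B3LYP-D3(BJ)/def2-SVP. By that count, the three forming and breaking bonds have made 45% of their change in bond order on average at the transition state. The calculation also gives a synchronicity of 0.97 at the transition state, and the path has a single stage.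

How much charge moves? On the carbon that gives up the hydrogen the calculation finds 0.04 e on C9 at the reactant end of the path and then -0.09 e on C9 at the transition state.

Now the energies, for which the level is ωB97M-V/def2-TZVP//B3LYP-D3(BJ)/def2-SVP in the gas phase and the energies are given in electronic energy, unless something else is named; a barrier is counted from the minimum at the reactant end of the path. The calculation gives a barrier of 59.0 kcal/mol in electronic energy above the minimum at the reactant end of the path at ωB97M-V/def2-TZVP//B3LYP-D3(BJ)/def2-SVP in the gas phase. The two ends of the path are separated by a reaction energy of 30.6 kcal/mol in electronic energy between the minima at the two ends of the path at ωB97M-V/def2-TZVP//B3LYP-D3(BJ)/def2-SVP in the gas phase. At this level, the climb for the reverse step is therefore higher than the small one that the forecaster expected.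

The guesses can now be taken one at a time. On the height of the climb, the blind forecast of 52.0 kcal/mol for the barrier in electronic energy above the minimum at the reactant end of the path at ωB97M-V/def2-TZVP//B3LYP-D3(BJ)/def2-SVP in the gas phase came out 7.0 kcal/mol too low.

On the place of the saddle point along the path, the blind forecast that the transition state would be late does not hold: this is a central transition state.

On the bond to the migrating hydrogen, the blind forecast of 1.30 Å for C3-H9 at the transition state came out 0.04 Å too short, which counts as a hit.

On the opening ring bond, the forecast of 2.05 Å for C3-C9 came out 0.15 Å too long, which counts as a hit.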